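`COC(=O)[N:5]=[N+:4]=[N-:9].C[C:1](C)=[CH:7]C1CC1`

I start with what is drawn. The azide nitrogen N5 carries the ester group. N9 is the terminal azide nitrogen. The alkene carbon C1 carries two methyl groups. The alkene carbon C7 carries one hydrogen and the cyclopropyl ring. I write the step down: `COC(=O)[N:5]=[N+:4]=[N-:9].C[C:1](C)=[CH:7]C1CC1>>COC(=O)[N:5]1[N:4]=[N:9][C:1](C)(C)[C@H:7]1C1CC1`.

As drawn, from left to right, this step is a 1,3-dipolar cycloaddition of an azide to an alkene.

I read the changes off the drawing. Two bonds must form: N5-C7 and N9-C1. C7-C1 drops to a single bond. N5-N4 drops to a single bond. The ring that closes holds five atoms: N5, N4, N9, C1 and C7.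

How high is the climb? The forecaster reasoned that the ester group on N5 should activate the azide as an electrophilic partner. It thought the alkene electron rich. It expected the two methyl groups on C1 to work against that activation.

What about the far end? The forecaster reasoned that pi bonds would become sigma bonds and that a ring would close. It expected a clearly downhill step. It expected the new quaternary center at C1 and the lost conjugation with the cyclopropyl ring to temper the gain.

Now I need an energy. What follows is electronic energy at ωB97M-V/def2-TZVP on geometries from B3LYP-D3(BJ)/def2-SVP in the gas phase, with each barrier counted from the separated molecules, wherever nothing else is named. The calculation arrives at a 20.4 kcal/mol barrier in electronic energy above the separated molecules at ωB97M-V/def2-TZVP//B3LYP-D3(BJ)/def2-SVP in the gas phase. The blind forecast of 19.0 kcal/mol for the barrier in electronic energy above the separated molecules at ωB97M-V/def2-TZVP//B3LYP-D3(BJ)/def2-SVP in the gas phase turned out 1.4 kcal/mol too low, which counts as a hit.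

I go on to the other kinds of energy, one at a time. Zero-point energy comes in next. The same saddle point now shows a 21.3 kcal/mol barrier in electronic energy with zero-point energy above the separated molecules at ωB97M-V/def2-TZVP//B3LYP-D3(BJ)/def2-SVP in the gas phase. Enthalpy is my next stop. Here I write down a 20.9 kcal/mol barrier in enthalpy above the separated molecules at ωB97M-V/def2-TZVP//B3LYP-D3(BJ)/def2-SVP in the gas phase.

Now free energy. Going from electronic energy to free energy (harmonic, 1 atm) at B3LYP-D3(BJ)/def2-SVP in the gas phase raises the barrier, counted from the separated molecules, by 13.8 kcal/mol. I note a 34.2 kcal/mol barrier in free energy (harmonic, 1 atm) above the separated molecules at ωB97M-V/def2-TZVP//B3LYP-D3(BJ)/def2-SVP in the gas phase.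

The low modes are the next thing to settle. The treatment after Grimme gives each vibration an entropy between that of a harmonic oscillator and that of a free rotor, closer to the rotor the softer the vibration, while zero-point energy and enthalpy stay harmonic. That treatment yields a 35.1 kcal/mol barrier in free energy (low modes after Grimme, 1 atm) above the separated molecules at ωB97M-V/def2-TZVP//B3LYP-D3(BJ)/def2-SVP in the gas phase.

The standard state comes last. I keep the Grimme treatment and change the standard state, and I reach a 33.2 kcal/mol barrier in free energy (low modes after Grimme, 1 M) above the separated molecules at ωB97M-V/def2-TZVP//B3LYP-D3(BJ)/def2-SVP in the gas phase. The harmonic counterpart is a 32.3 kcal/mol barrier in free energy (harmonic, 1 M) above the separated molecules at ωB97M-V/def2-TZVP//B3LYP-D3(BJ)/def2-SVP in the gas phase.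

Where does the step lead? I take a -33.8 kcal/mol reaction energy in electronic energy between the separate, relaxed molecules of the two sides at ωB97M-V/def2-TZVP//B3LYP-D3(BJ)/def2-SVP in the gas phase. On the reaction energy, the blind forecast of -29.0 kcal/mol for the reaction energy in electronic energy between the separate, relaxed molecules of the two sides at ωB97M-V/def2-TZVP//B3LYP-D3(BJ)/def2-SVP in the gas phase turned out 4.8 kcal/mol too high. The path ends with a -30.0 kcal/mol reaction energy in electronic energy between the minima at the two ends of the path at ωB97M-V/def2-TZVP//B3LYP-D3(BJ)/def2-SVP in the gas phase. The geometry level gives a -24.5 kcal/mol reaction energy in electronic energy between the minima at the two ends of the path at B3LYP-D3(BJ)/def2-SVP in the gas phase.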